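Note to self: read the groups off the drawing, then the bonds. The step as drawn is `Fc1ccc([C:3]#[N+:2][CH2-:9])cc1.FC(F)(F)[C:6]#[CH:8]>>Fc1ccc([C:3]2=[N:2][CH2:9][C:6](C(F)(F)F)=[CH:8]2)cc1`.

In the ylide `[CH2-:9][N+:2]#[C:3]c1ccc(F)cc1`, C3 carries a para-fluorophenyl group, a benzene ring with fluorine para to the point of attachment, and C3 bears no hydrogen. Its neighbour N2 holds the formal plus charge, has no hydrogen, and links C3 to C9. C9 is a methylene carbon with two hydrogens and the formal minus charge. So the two carbon ends of this chain are unlike as drawn: one bears an aryl group, the other only hydrogens.

The other molecule, `[CH:8]#[C:6]C(F)(F)F`, is a terminal alkyne. C6 carries the trifluoromethyl group and C8 carries one hydrogen, so its two carbon ends are unlike as well.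

The step drawn here, read from left to right, is a 1,3-dipolar cycloaddition of a nitrile ylide to an alkyne.

Now the bonds, read from the labels. C3-C8 forms: the aryl-bearing end of the ylide joins the alkyne carbon that carries the hydrogen. C9-C6 forms: the methylene end joins the alkyne carbon that carries the trifluoromethyl group. Those are the two new bonds, and the drawing has none that breaks. C8-C6, triple in the alkyne, drops to a double bond. The link between the aryl-bearing carbon and the nitrogen is drawn triple in the ylide and double in the product.

The product `Fc1ccc([C:3]2=[N:2][CH2:9][C:6](C(F)(F)F)=[CH:8]2)cc1` holds a five-membered ring. Walking round it by label gives C3, N2, C9, C6, C8, and back to C3. C3 still carries the para-fluorophenyl group and is double-bonded to N2. C9 is a methylene carbon between N2 and C6. C6 still carries the trifluoromethyl group, and C8 still carries its hydrogen, standing between C6 and C3. The formal charges of the ylide are gone from the drawing: the product is neutral at every atom.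

How far a bond has come means the share that it has made of its change in Wiberg bond order between the path's two ends; energies are electronic, at B3LYP-D3(BJ)/def2-SVP, in the gas phase, counted from the complex of the two partners. The barrier comes to 4.3 kcal/mol, the reaction energy to -95.2 kcal/mol. At the saddle point C3-C8 measures 2.51 Å (bond order 0.19) and C9-C6 measures 2.56 Å (bond order 0.16). The 46 steps of its class, computed alike, have a median of 16% for how far the two forming bonds have come at the saddle point, and eight of ten lie between 14% and 20%; here it is 16% on the mean: this step lies inside that span. Cut in two at their median reaction energy, -91.5 kcal/mol, these steps part so: the more downhill half has its saddle points at a median of 16%, the other half at 17%: in this class the two halves do not part clearly; this step is of the more downhill half. From class to class: of the 87 classes computed alike, the third whose median reaction energies are the most downhill (-107.9 kcal/mol to -31.5 kcal/mol) has its classes' saddle points at a median of 27%, the middle third 39%, the third at the uphill end (-9.5 kcal/mol to +39.7 kcal/mol) 51%; this step's class, at -91.5 kcal/mol, is of the first third; for related steps textbooks know this direction, the more downhill the earlier the saddle point, as the Hammond postulate.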